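Both members share one skeleton, written for the methyl member as `[H]/N=[C:2](\[N:5]=[C:9](C)C)[NH:1]C>>[H]/N=[C:2]1\[N-:5][C:9](C)(C)[N@@H+:1]1C` and for the amino member as `[H]/N=[C:2](\[N:5]=[C:9](C)C)[NH:1]N>>[H]/N=[C:2]1\[N-:5][C:9](C)(C)[N@H+:1]1N`. N1 is an amine nitrogen bonded to C2. C2 is bonded to N5, and N5 is doubly bonded to C9, which carries two methyl groups. In the product the new bond N1-C9 forms, and the atoms N1, C2, N5 and C9 make a ring of four. As drawn, N1 takes a positive formal charge and N5 a negative one.

What is changed, and where? The group on N1 is a methyl group in one member and an amino group in the other. It sits directly on an atom that receives a new bond.

What would one expect from the structures alone? The forecaster reasoned that the positive charge building on N1 should decide the comparison. A methyl group was expected to steady that charge. The forecaster thought that the neighbouring nitrogen of the amino member would pull electron density away from N1. It reasoned that the repulsion of the two adjacent lone pairs might make N1 a readier nucleophile, but it judged that this would weigh less than the charge. The forecaster also expected an internal contact of the amino group with N5 to steady the open reactant.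

How high are the two barriers? A convention is needed here: unless something else is named, an energy here is an electronic energy at ωB97M-V/def2-TZVP on geometries from B3LYP-D3(BJ)/def2-SVP in the gas phase, and a barrier is counted from the minimum at the reactant end of the path. The calculation finds that the barrier in electronic energy above the minimum at the reactant end of the path at ωB97M-V/def2-TZVP//B3LYP-D3(BJ)/def2-SVP in the gas phase of the amino member and that of the methyl member lie 0.9 kcal/mol apart, which counts as about the same. On the forecast: the blind forecast that the methyl member would have the lower barrier does not hold: the barrier in electronic energy above the minimum at the reactant end of the path at ωB97M-V/def2-TZVP//B3LYP-D3(BJ)/def2-SVP in the gas phase for the methyl member, 45.6 kcal/mol, and that for the amino member, 44.7 kcal/mol, are about the same.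

How does N1-C9 stand at each saddle point? According to the calculation, N1-C9 at the transition state of the methyl member, 1.95 Å, is longer than that bond at the transition state of the amino member, 1.91 Å. A word on how bonds are counted: the bond orders are of Wiberg's kind, in the IAO basis, at B3LYP-D3(BJ)/def2-SVP. By that count, the transition state of the methyl member is central, and the transition state of the amino member is late.

Where does the step end? The calculation finds that the reaction energy in electronic energy between the minima at the two ends of the path at ωB97M-V/def2-TZVP//B3LYP-D3(BJ)/def2-SVP in the gas phase for the amino member, 36.6 kcal/mol, is higher than that for the methyl member, 35.4 kcal/mol.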